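Which bonds change when a ketenimine meets an unsaturated amino alcohol, what barrier does the step have in two kinds of calculation, and what allowance does that leave for a next step of its class?

The groups at the reacting atoms stand in the reaction as drawn: `N=[C:7]=[CH2:5].C=[CH:9][C:3](C)(N)[OH:1]>>[H]/N=[C:7](/[CH3:5])[CH:9]=C.C[C:3](N)=[O:1]`. By its class are meant the steps of two public data sets, computed anew, that share its pattern of bonds formed, broken and changed in order between the same elements.

The ketenimine `[CH2:5]=[C:7]=N` is the parent compound of its kind. Its central carbon C7 carries a double bond to a nitrogen that bears one hydrogen, and a double bond to the methylene carbon C5, which bears two hydrogens. The amino alcohol `C=[CH:9][C:3](C)(N)[OH:1]` has four different groups on the saturated carbon C3: a methyl group, an amino group, the hydroxyl group with oxygen O1 and its hydrogen H1, and a vinyl group attached through its inner carbon C9. C9 bears one hydrogen and the terminal methylene group.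

On the hydrogen side, O1-H1 breaks and C5-H1 forms: H1 leaves the oxygen for the methylene carbon. On the carbon side, C3-C9 breaks and C7-C9 forms: the vinyl group leaves C3 for the central carbon C7. C3-O1 rises to a double bond, and C5-C7 drops to a single bond. At the saddle point, the reacting atoms O1, H1, C5, C7, C9 and C3 form a ring of six atoms.

Two molecules emerge. In `[H]/N=[C:7](/[CH3:5])[CH:9]=C`, C7 bears the imine nitrogen, the vinyl group through the new bond to C9, and a methyl group made of C5 with the former H1 as its third hydrogen. In the acetamide `C[C:3](N)=[O:1]`, C3 bears the methyl group, the amino group and the carbonyl oxygen O1.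

The geometries come from B3LYP-D3(BJ)/def2-SVP; the barriers, electronic energies in the gas phase, count from the separated molecules. From B3LYP/def2-SVP to B3LYP-D3(BJ)/def2-SVP this step's barrier goes from 58.1 kcal/mol to 51.1 kcal/mol: by -7.0 kcal/mol. The class's own record, 68 steps computed alike: a median move of -6.6 kcal/mol, eight of ten from -8.1 kcal/mol to -5.6 kcal/mol: this step lies inside that span. The barrier at B3LYP/def2-SVP with the class's median added came within 1.5 kcal/mol of the barrier at B3LYP-D3(BJ)/def2-SVP in eight of ten or more of these steps: allow for as much on a next step of the class. On this step itself 58.1 kcal/mol with the median added gives 51.5 kcal/mol, 0.4 kcal/mol from the 51.1 kcal/mol at B3LYP-D3(BJ)/def2-SVP: within that allowance; taken as it is, the barrier at B3LYP/def2-SVP misses that at B3LYP-D3(BJ)/def2-SVP by 7.0 kcal/mol; this step is itself among the 68 steps counted.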